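`Cc1cn[c:1]([O:5]/[CH:8]=[N:9]/C)nc1`

Two ring nitrogens flank C1, the carbon of the methylpyrimidine ring that carries the oxygen O5 in `Cc1cn[c:1]([O:5]/[CH:8]=[N:9]/C)nc1>>Cc1cn[c:1]([N:9](C)[CH:8]=[O:5])nc1`. The methyl group of that ring stands on the ring carbon opposite C1, and neither this group nor the ring nitrogens bear a label. On its other side O5 is bonded to C8, a carbon with one hydrogen and a double bond to N9, and N9 carries a methyl group of its own. O5 and N9 are therefore both attached to C8. On the product side C1 is bonded to N9, which now holds three groups: the pyrimidine ring, its methyl group and C8. C8 keeps its hydrogen and, double-bonded to O5, is the carbon of a formyl group. Reactant and product contain the same atoms, so the step is an isomerisation in which the pyrimidine ring changes its point of attachment from oxygen to nitrogen. The pyrimidine ring keeps its six atoms in both structures, and no hydrogen changes its place. Counting neighbours makes the change plain: C1 has three in both structures, with one of them exchanged, O5 goes from two to one, and N9 goes from two to three. One bond forms and one breaks. C8 stays attached to both O5 and N9, so neither of its two bonds to them is lost, and the double bond passes from one to the other. How high does the saddle point between these two isomers lie?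

No structure was relaxed in a solvent: each number there rests on single points at the gas-phase geometries and is set against the gas phase; energies are electronic, at B3LYP-D3(BJ)/def2-SVP, the barrier counted from the minimum at the reactant end of the path; 0.5 kcal/mol or less counts as about the same. For the passage of the ring from O5 to N9 the calculation gives a barrier of 35.3 kcal/mol in the gas phase. In acetonitrile the conductor-like model lowers the barrier by 1.2 kcal/mol and SMD lowers it by 1.6 kcal/mol. In toluene the conductor-like model lowers the barrier by 0.7 kcal/mol and SMD lowers it by 1.3 kcal/mol. Between the two solvents in the conductor-like model the barrier differs by 0.5 kcal/mol, which counts as about the same. Charges are IAO charges. The labelled atoms are, as drawn, the ring carbon C1, the oxygen O5, the carbon C8 and the nitrogen N9: C1-N9 forms, C1-O5 breaks, O5-C8 rises to a double bond and C8-N9 drops to a single bond. Signs aside, the labelled atoms bear about as much charge at the transition state as at the reactant end of the path. Take 100 steps computed alike whose labelled atoms bear about as much charge, signs aside, at the transition state: acetonitrile in the conductor-like model lowers the barrier in 46 of them, leaves it about the same in 36 and raises it in 18; this step is among the 46 with the lower barrier; in SMD acetonitrile lowers this step's barrier.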